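`[CH2:5]=[N+:8]=[N-:2].COC(=O)[CH:6]=[C:1](C)C>>COC(=O)[C@@H:6]1[CH2:5][N:8]=[N:2][C:1]1(C)C`

`[CH2:5]=[N+:8]=[N-:2].CC(=O)O[CH:6]=[C:1](C)C>>CC(=O)O[C@H:6]1[CH2:5][N:8]=[N:2][C:1]1(C)C`

The two reactions drawn here belong to one class: read from left to right, each is a 1,3-dipolar cycloaddition of a diazo compound to an alkene.

The single change between the two structures is the group on C6: the methoxycarbonyl member carries a methoxycarbonyl group there, joined to C6 through its carbonyl carbon, and the acetoxy member carries an acetoxy group, joined to C6 through its ester oxygen. That group stands directly on a reacting atom, one that gains a bond. Everything else is common to the two reactions. One partner in each is diazomethane, a chain of three atoms, C5, N8 and N2, with a positive formal charge on N8 and a negative one on N2. The other partner is an alkene with the double bond C6-C1; C6 holds one hydrogen beside the changed group, and C1 holds two methyl groups. Two bonds form: C5-C6 joins the diazo carbon to C6, and N2-C1 joins the terminal nitrogen to C1. No bond breaks as drawn: C5-N8 drops to a single bond, and C6-C1 drops to a single bond. Each product is a neutral ring of five atoms, running C1, C6, C5, N8, N2 and back to C1, with a double bond between N8 and N2. The changed group stays on C6, a ring atom bonded to C5 and C1.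

The level and the medium stay the same throughout: B3LYP-D3(BJ)/def2-SVP, in the gas phase; at 1.0 kcal/mol or less a gap counts as too close to call; for either member a barrier is the height above the separated molecules; both kinds of energy are computed on one set of geometries, optimised at B3LYP-D3(BJ)/def2-SVP, with the harmonic frequencies from there; the zero-point-corrected energy is the electronic energy plus the zero-point energy of the harmonic vibrations.

The barriers in electronic energy are 13.0 kcal/mol for the methoxycarbonyl member and 15.0 kcal/mol for the acetoxy member, a gap of 2.0 kcal/mol with the methoxycarbonyl member as the lower.

The methoxycarbonyl member's barrier stands at 15.0 kcal/mol and the acetoxy member's at 16.7 kcal/mol in the zero-point-corrected energy: the methoxycarbonyl member has the lower barrier, by 1.7 kcal/mol.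

The methoxycarbonyl member's barrier moves by +2.0 kcal/mol from electronic energy to the zero-point-corrected energy, the acetoxy member's by +1.7 kcal/mol: the gap (the acetoxy member's barrier less the methoxycarbonyl member's) goes from +2.0 kcal/mol to +1.7 kcal/mol and so moves by 0.3 kcal/mol.

Over 122 counted pairs, made of 139 reactions of this class, a barrier's move has a median size of 1.9 kcal/mol, a gap's move one of 0.2 kcal/mol, and eight of ten gaps move by no more than 0.3 kcal/mol; the order that is called in electronic energy, in 102 pairs, stands in the zero-point-corrected energy in 102, is turned round in none and is too close to call in none; the count takes in this pair too.

With a further pair of the class in view, the gap in electronic energy stands for the gap in the zero-point-corrected energy, give or take 0.3 kcal/mol in eight cases of ten; the barriers themselves move at least twice as far: 1.9 kcal/mol in the median against 0.2 kcal/mol; the 0.3 kcal/mol comes from the spread of the gaps' moves and says nothing of the error of the harmonic treatment.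

With 0.3 kcal/mol, the move of this pair's gap lies within the allowance of 0.3 kcal/mol; and the order stands: the lower barrier is the methoxycarbonyl member's in electronic energy and in the zero-point-corrected energy.

How often such an estimate holds was counted on some computed cases of the class; for further cases it may hold less often.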